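Across `COC(=O)Oc1ccc([C:2]2=[CH:4][C:6](=[O:10])[C:7](=[O:8])[O:3]2)cc1>>COC(=O)Oc1ccc([C:2]([CH:4]=[C:6]=[O:10])=[O:3])cc1.[C-:7]#[O+:8]`, the bonds to be broken are O3-C7 and C7-C6, and C7 is the atom common to both.

The step drawn here, read from left to right, is a loss of carbon monoxide from a furan-2,3-dione to an alpha-oxoketene.

The reactant is a five-membered ring of C2, C4, C6, C7 and O3. O3 is the one ring oxygen and links C2 to C7. C6 and C7 are neighbouring carbonyl carbons, C6 carrying O10 and C7 carrying O8. C2 and C4 are joined by the ring's carbon-carbon double bond. C4 bears one hydrogen, and C2 bears a benzene ring whose para position carries the oxygen of a methyl carbonate group.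

The product side holds two separate molecules. One is carbon monoxide, made of C7 and O8 alone and drawn with a triple bond, a negative formal charge on C7 and a positive one on O8. The other is an open chain that runs from the substituted benzene ring through C2 and C4 to C6. In this chain C2 is a ketone carbon, and O3-C2 rises to a double bond. C4-C2 drops to a single bond. C6-C4 rises to a double bond, and C6 carries double bonds to both C4 and O10. No two atoms that stood apart in the reactant are joined on the product side: each new multiple bond lies between atoms already bonded.

Electronic energies in the gas phase are used throughout; only the level of the energy changes: the geometries are those of B3LYP-D3(BJ)/def2-SVP; reaction energies are differences between the separate, relaxed molecules of the two sides.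

The reaction energy of this step is 24.0 kcal/mol at B3LYP-D3(BJ)/def2-SVP, 15.4 kcal/mol at ωB97M-V/def2-TZVP, a shift of -8.6 kcal/mol.

For this class (350 counted steps), the shift has its median at -8.0 kcal/mol; -8.7 kcal/mol to -6.3 kcal/mol holds eight of ten; this step is among those counted and lies inside that span.

Given a further step of the class, the reaction energy at ωB97M-V/def2-TZVP is estimated as the one at B3LYP-D3(BJ)/def2-SVP less 8.0 kcal/mol, with a margin of 1.7 kcal/mol, that span's farthest reach from its median; that margin is on the change of level alone.

Applied to this step, the rule turns 24.0 kcal/mol into 16.0 kcal/mol (less 8.0 kcal/mol), against 15.4 kcal/mol at ωB97M-V/def2-TZVP; the difference, 0.6 kcal/mol, is inside the margin.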